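How well can the transition state and the barrier of this reaction be forecast from the drawn structures alone?

Let us begin with what the forecaster could see: the structures, the bonds that change, the level, the medium and what was asked. What it could not see was any number of the calculation. The reaction is `N[O:3][C:8](N)=O.C[CH:5]=[CH2:2]>>C[C@H:5]([O:3]N)[CH2:2][C:8](N)=O`. Partner A is `N[O:3][C:8](N)=O`, which bears O3 and C8, and partner B is `[CH2:2]=[CH:5]C`, which bears C2 and C5.

Read the drawing slowly. In partner A, O3 stands between an amino group and C8, and C8 carries the carbonyl oxygen and a second amino group. In partner B, C5 carries the methyl group, and C2 is the methylene end of the double bond. In the product, O3 is bonded to C5 and C8 is bonded to C2. So C2-C8 forms, C5-O3 forms, C8-O3 breaks, and C5-C2 drops to a single bond. The reacting atoms form a ring of four atoms at the transition state.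

The forecaster pictured a four-center addition of the C8-O3 bond across the double bond. It reasoned that the reaction would have to pay for stretching a strong carbon-oxygen single bond while two new bonds would be only partly built. It reasoned that the departing oxygen would get no strong stabilisation, and that these costs should set the barrier. The forecaster reasoned that C2-C8 would be the longer of the two forming bonds at the saddle point, because the carbon-carbon bond would end longer. The forecaster thought that the loss of the carbon-oxygen bond would be balanced by the gain of a carbon-carbon bond, and that the transition state would sit near the middle of the path.

Now turn to the calculation. It locates a saddle point with a single imaginary frequency of 650i cm-1, and the path has a single stage. In that mode, C2-C8 makes up 60% of the stretching of the three forming and breaking bonds in the imaginary mode, C5-O3 makes up 22% of the stretching of the three forming and breaking bonds in the imaginary mode, and C8-O3 makes up 18% of the stretching of the three forming and breaking bonds in the imaginary mode.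

Take the carbon-carbon contact next. The product has a C2-C8 distance of 1.53 Å at the product end of the path. The saddle point has a C2-C8 distance of 1.98 Å at the transition state. The forecast of 2.15 Å for C2-C8 came out 0.17 Å too long.

The carbon-oxygen contact on C5 comes next. The product has a C5-O3 distance of 1.43 Å at the product end of the path. The saddle point has a C5-O3 distance of 1.99 Å at the transition state. The forecast of 2.02 Å for C5-O3 came out 0.03 Å too long, which counts as a hit.

The bond that breaks starts from a C8-O3 distance of 1.36 Å at the reactant end of the path and stands at a C8-O3 distance of 1.67 Å at the transition state.

To say how far each bond has come, one convention is needed: by bond order is meant the Wiberg bond order in the IAO basis, by charge the IAO charge. The optimised structure has a C2-C8 bond order of 0.44 at the transition state and a C5-O3 bond order of 0.32, beside a C8-O3 bond order of 0.58 and a C5-C2 bond order of 1.37. Measured against the two ends, C2-C8 has covered 46% of the way to its product bond order, and C5-O3 has covered 34% of the way to its product bond order. For the bond that breaks, C8-O3 has covered 44% of the way to its product bond order. On average the three forming and breaking bonds stand at 41% of their change in bond order. The blind forecast that the transition state would be central holds: this is a central transition state.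

What of the electrons? The frontier orbitals begin with the HOMO of partner A at -7.5 eV at B3LYP-D3(BJ)/def2-SVP and the LUMO of partner A at 1.2 eV at B3LYP-D3(BJ)/def2-SVP. Beside them stand the HOMO of partner B at -7.0 eV at B3LYP-D3(BJ)/def2-SVP and the LUMO of partner B at 0.4 eV at B3LYP-D3(BJ)/def2-SVP. The gap from the HOMO of partner A to the LUMO of partner B at B3LYP-D3(BJ)/def2-SVP, 7.9 eV, is smaller than the gap from the HOMO of partner B to the LUMO of partner A at B3LYP-D3(BJ)/def2-SVP, 8.3 eV. Between the partners, partner B has given up 0.18 e of charge at the transition state, and partner A has taken up 0.18 e of charge at the transition state. At C5 the calculation has a charge of -0.10 e on C5 at the reactant end of the path and a charge of 0.08 e on C5 at the transition state.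

That leaves the energy. Unless something else is named, an energy here is an electronic energy at B3LYP-D3(BJ)/def2-SVP in the gas phase, and a barrier is counted from the complex of the two partners. Between the two ends of the path the calculation arrives at a reaction energy in electronic energy between the minima at the two ends of the path at B3LYP-D3(BJ)/def2-SVP in the gas phase that comes to -9.3 kcal/mol. For the climb, one estimate is a 62.4 kcal/mol barrier in electronic energy above the complex of the two partners at M06-2X/def2-TZVP//B3LYP-D3(BJ)/def2-SVP in the gas phase. A second estimate is a 60.3 kcal/mol barrier in electronic energy above the complex of the two partners at ωB97M-V/def2-TZVP//B3LYP-D3(BJ)/def2-SVP in the gas phase. The third is a 56.2 kcal/mol barrier in electronic energy above the complex of the two partners at B3LYP-D3(BJ)/def2-SVP in the gas phase. The blind forecast of 58.0 kcal/mol for the barrier in electronic energy above the complex of the two partners at B3LYP-D3(BJ)/def2-SVP in the gas phase came out 1.8 kcal/mol too high, which counts as a hit.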